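Across `C[CH:9]=[CH2:8].N=[C:5]=[O:3]>>[H]/N=[C:5]1\[O:3][CH:9](C)[CH2:8]1`, C8-C5 and C9-O3 are the bonds to be made, and C9-C8 and C5-O3 are the double bonds that each drop to a single bond. A class here gathers steps in which the same bonds change; in this step a carbon-carbon bond forms, a carbon-oxygen bond forms, a carbon-carbon double bond becomes a single bond and a carbon-oxygen double bond becomes a single bond; its fellow members are steps that start from two molecules, from a public data set, recomputed here. Of a structure only the changing bonds, and which of them have an atom in common, decide on membership; 10 non-hydrogen atoms is the largest member's size.

One reactant, `C[CH:9]=[CH2:8]`, is propene: C9 is its inner alkene carbon, bearing the methyl group and one hydrogen, and C8 is its terminal methylene end. The other reactant, `N=[C:5]=[O:3]`, is isocyanic acid, a chain of three heavy atoms with C5 at the centre, double-bonded on one side to O3 and on the other to a nitrogen that carries the molecule's one hydrogen. The pairing as drawn is definite: the methylene end C8 joins the central carbon C5, and the methyl-bearing C9 joins the oxygen O3. At the saddle point the reacting atoms form a ring of four atoms. The product, `[H]/N=[C:5]1\[O:3][CH:9](C)[CH2:8]1`, holds a new four-membered ring of three carbons and one oxygen, an oxetane. In it C5 bears the imine nitrogen outside the ring, C8 bears two hydrogens, and C9 bears the methyl group and one hydrogen. C9 now carries four different substituents, and the drawing specifies no configuration at it.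

Barriers from the separated molecules, in electronic energy, in the gas phase, on geometries optimised at B3LYP-D3(BJ)/def2-SVP. From B3LYP/def2-SVP to B3LYP-D3(BJ)/def2-SVP this step's barrier goes from 52.9 kcal/mol to 48.9 kcal/mol: by -4.0 kcal/mol. The class's own record, 193 steps computed alike: a median move of -5.7 kcal/mol, eight of ten from -7.1 kcal/mol to -4.8 kcal/mol: this step lies over the upper end of that span. What carries over to a next step computed alike is the barrier at B3LYP/def2-SVP plus the class's median, with an allowance of 1.4 kcal/mol, as an estimate of the barrier at B3LYP-D3(BJ)/def2-SVP: the sum lay that near in eight of ten or more of the steps counted. Taken as it is, this step's barrier at B3LYP/def2-SVP misses the one at B3LYP-D3(BJ)/def2-SVP by 4.0 kcal/mol; with the median added the sum reads 47.2 kcal/mol and misses by 1.7 kcal/mol: outside the allowance. This step is one of the 193 steps counted.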